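The forecaster could see the structures, the bonds that change, the level and the medium; it could see no number of the calculation. The drawing in front of it was this: `COC(OC)[C@H:7]([CH:4]=[CH2:3])[O:8][C:5](OC)=[CH2:1]>>COC(OC)/[CH:7]=[CH:4]/[CH2:3][CH2:1][C:5](OC)=[O:8]`. The step drawn here, read from left to right, is a Claisen-type [3,3]-sigmatropic rearrangement of an allyl vinyl or allyl aryl ether, sulfide or amine.

What can be read off before any calculation? C7 carries the dimethoxymethyl group, the vinyl carbons C4 and C3, and the ether oxygen O8. O8 leads on to C5, which bears a methoxy group and the methylene end C1. As drawn, C1-C3 forms and O8-C7 breaks, while C5-O8 rises to a double bond, C1-C5 drops to a single bond, C7-C4 rises to a double bond and C4-C3 drops to a single bond. The product has an ester group at C5.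

What would somebody make of this drawing alone? The forecaster reasoned that the methoxy group on C5 should help, since its oxygen lone pair could stabilize a partial positive charge on C5 as O8-C7 lengthens. It expected the growing carbonyl character of C5-O8 to be stabilizing as well. The forecaster thought that these effects should lower the barrier. It expected the breaking carbon-oxygen bond to be stretched further relative to the forming carbon-carbon bond. The forecaster judged that formation of the ester carbonyl would keep the transition state from being late, and that it would be central. It guessed one figure for the barrier and one for each of the two distances.

The first thing to establish is a height. The setting, unless another is named: electronic energy, B3LYP-D3(BJ)/def2-TZVP//B3LYP-D3(BJ)/def2-SVP, the gas phase, with a barrier measured from the reactant at its lowest located minimum. How high is the climb? The calculation gives a 16.0 kcal/mol barrier at B3LYP-D3(BJ)/def2-TZVP//B3LYP-D3(BJ)/def2-SVP in the gas phase, in electronic energy, above the reactant at its lowest located minimum. The blind forecast of 22.0 kcal/mol for the barrier in electronic energy above the reactant at its lowest located minimum at B3LYP-D3(BJ)/def2-TZVP//B3LYP-D3(BJ)/def2-SVP in the gas phase proved 6.0 kcal/mol too high. And where does the path end? The computed path closes with a -38.0 kcal/mol reaction energy at B3LYP-D3(BJ)/def2-TZVP//B3LYP-D3(BJ)/def2-SVP in the gas phase, in electronic energy, between the reactant and the product, each at its lowest located minimum.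

Next comes the geometry of the saddle point, where the six atoms of the ring lie in a chair. The forming bond needs a yardstick before its distance means anything. That yardstick is a C1-C3 distance of 1.54 Å at the product end of the path. The optimised saddle point has a C1-C3 distance of 2.51 Å at the transition state. The forecast of 2.25 Å for C1-C3 proved 0.26 Å too short. The breaking bond needs the same check. It sets out from an O8-C7 distance of 1.45 Å at the reactant end of the path. The saddle point then has an O8-C7 distance of 1.85 Å at the transition state. The forecast of 2.00 Å for O8-C7 proved 0.15 Å too long, which counts as a hit.

One more measure remains. The bond orders are of Wiberg's kind, in the IAO basis and the charges are IAO charges, at B3LYP-D3(BJ)/def2-SVP. The two bonds of the drawing stand at the saddle point as C1-C3 with a bond order of 0.24 at the transition state and O8-C7 with a bond order of 0.48. On the oxygen side of the ring stand C5-O8 with a bond order of 1.30 and C1-C5 with a bond order of 1.51. On the other side stand C7-C4 with a bond order of 1.28 and C4-C3 with a bond order of 1.64.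

How much of each change is done by then? C1-C3 has made 24% of its change in bond order, and O8-C7 has made 46% of its change in bond order. At the transition state, C1-C3 is less advanced than O8-C7. What of the sequence? Along the path O8-C7 changes before C1-C3, and along the path the bonds change in one stage. On average the two forming and breaking bonds stand at 35% of their change in bond order at the transition state. Where on the path, then, does the saddle point stand? The blind forecast that the transition state would be central does not hold: the saddle point is early.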